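Begin at the reactant end of the path, before any bond has started to change. You have two separate ketenes there, and with labels on the reacting atoms the step runs `CO[CH:3]=[C:7]=O.CC(C)[CH:8]=[C:4]=O>>CO[C@@H:3]1[C:7](=O)[C@H:8](C(C)C)[C:4]1=O`. As drawn, from left to right, this step is a [2+2] cycloaddition of two ketenes to a cyclobutane-1,3-dione.

What is the first molecule, `CO[CH:3]=[C:7]=O`? It is a ketene whose two carbons are C3 and C7. C7 carries the oxygen through a double bond and bears nothing else. C3 is the end carbon, and it bears one hydrogen and a methoxy group, attached through the methoxy oxygen. And the second molecule, `CC(C)[CH:8]=[C:4]=O`? It is another ketene, this time with the carbons C8 and C4. C4 carries the oxygen through a double bond, again with nothing else on it. C8 is the end carbon, and it bears one hydrogen and an isopropyl group.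

Now read the product, `CO[C@@H:3]1[C:7](=O)[C@H:8](C(C)C)[C:4]1=O`. Which atoms have met? You find C3 bonded to C4, and C7 bonded to C8. Two bonds form, then, and each one joins the two ketenes. C3-C4 links the methoxy-bearing carbon of the first ketene to the oxygen-bearing carbon of the second. C7-C8 links the oxygen-bearing carbon of the first ketene to the isopropyl-bearing carbon of the second.

What happens to the bonds already there? C3-C7 drops to a single bond, and C8-C4 drops to a single bond. Neither of them breaks, so each ketene brings its own pair of carbons into the product still joined.

Walk round the product and you count a ring of four carbon atoms, with two carbonyl groups in it. Starting at C3, you pass C7, then C8, then C4, and you arrive back at C3. What stands on each of those atoms? C7 and C4 are the carbonyl carbons, each still holding its oxygen. C3 keeps its hydrogen and its methoxy group, and both of its ring neighbours are carbonyl carbons. C8 keeps its hydrogen and its isopropyl group, and its ring neighbours are the same two carbonyl carbons. The product as drawn also fixes the configuration at C3 and at C8.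

A bond's progress is the share made of its change in Wiberg bond order from end to end of the path; the energies, electronic, in the gas phase, at B3LYP-D3(BJ)/def2-SVP, count from the complex of the two partners. This step's barrier is 13.5 kcal/mol and its reaction energy -33.2 kcal/mol. The saddle point in numbers: C3-C4 1.94 Å (bond order 0.41) and C7-C8 2.73 Å (bond order 0.12). 29%: so far, on the mean, the two forming bonds have come at the saddle point; over 68 steps of the class, computed alike, the median is 39%, and the middle eight tenths run from 29% to 47%: this step lies at the lower edge of that span, within a point of its end. Cut in two at their median reaction energy, -27.8 kcal/mol, these steps part so: the more downhill half has its saddle points at a median of 33%, the other half at 43%: in this class the bonds have come less far at the saddle points of the more downhill steps; this step is of the more downhill half. Over 87 classes computed alike the classes' saddle points lie at a median of 27% in the most downhill third of the classes, by their median reaction energies (-107.9 kcal/mol to -31.5 kcal/mol), of 39% in the middle third and of 51% in the third at the uphill end (-9.5 kcal/mol to +39.7 kcal/mol); this step's class, at -27.8 kcal/mol, stands in the middle third; for related steps textbooks know this direction, the more downhill the earlier the saddle point, as the Hammond postulate. Over the steps of this step's class the bond in C3-C4's place is the further along at the saddle point in 99 of every 100, the one in C7-C8's place in 1; in 0 the two are level or no call can be made; in this step C3-C4 is the further along. In this step's class the bonds have come within 10 points of the class's median in eight of ten or more of the steps: so much to allow for on a next step of the class; less far the more downhill that next step is.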